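I start with what the forecaster could see. It had the two drawn structures, the list of bonds that change, the method and the medium. It had no energy, no length, no bond order. So everything it said came from the drawing.

Here is the drawing: `C/[C:7](=[CH:4]/N)[C@H:1](C)[CH:5]=O>>C/[C:7]([C@@H:4](N)[CH:5]=O)=[CH:1]/C`. I read it atom by atom. C5 is the aldehyde carbon. In the reactant it hangs on C1, which also bears a methyl group. C7 sits in the middle and bears a methyl group too. C4 bears the amino group and is double-bonded to C7. In the product the aldehyde carbon hangs on C4. So C1-C5 breaks. C5-C4 forms. C7-C4 drops to a single bond. C1-C7 rises to a double bond. A formyl group walks from one end of a three-carbon frame to the other end.

Now the forecaster's reasoning. It pictured C5 bridging C1 and C4 through two partial bonds. The forecaster thought that such a shift of a carbon group should be intrinsically difficult. It reasoned that a formyl group should migrate with greater ease than an alkyl group, because its carbonyl could take up electron density from the frame. The forecaster mistakenly argued that the amino group would make C4 nucleophilic toward the aldehyde carbon, though the nucleophilic carbon of this enamine is C7. It thought that the methyl group on C1 would steady positive character there as the old bond lengthened. The barrier was expected to come down through this push and pull, yet the forecaster judged that breaking a whole sigma bond in a bridged arrangement would still be costly. The two partial bonds were expected to be close in length, with the forming one expected to be the longer. The saddle point was expected to lie midway.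

Now the calculation, and geometry comes before energy. The reacting atoms C1, C7, C4 and C5 make a ring of four at the saddle point. I take the new bond and find C5-C4 measuring 2.10 Å at the transition state. The forecast of 2.20 Å for C5-C4 came out 0.10 Å too long, which counts as a hit. Next the old bond, where the optimised structure has C1-C5 measuring 2.14 Å. On that distance, the forecast of 2.10 Å for C1-C5 came out 0.04 Å too short, which counts as a hit.

How far along are the bonds? A word on definitions: the charges are IAO charges and the bond orders are of Wiberg's kind, in the IAO basis, at B3LYP-D3(BJ)/def2-SVP. By that count, C5-C4 has covered 34% of the way to its product bond order at the transition state, and C1-C5 has covered 65% of the way to its product bond order. For the pair, the two forming and breaking bonds have made 49% of their change in bond order on average. As for where the saddle point lies, the blind forecast that the transition state would be central holds: the saddle point is central.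

How high is it? The convention: what follows is electronic energy at ωB97M-V/def2-TZVP on geometries from B3LYP-D3(BJ)/def2-SVP in the gas phase wherever nothing else is named, with each barrier counted from the minimum at the reactant end of the path. The climb comes out as a 55.2 kcal/mol barrier in electronic energy above the minimum at the reactant end of the path at ωB97M-V/def2-TZVP//B3LYP-D3(BJ)/def2-SVP in the gas phase. The blind forecast of 35.0 kcal/mol for the barrier in electronic energy above the minimum at the reactant end of the path at ωB97M-V/def2-TZVP//B3LYP-D3(BJ)/def2-SVP in the gas phase came out 20.2 kcal/mol too low.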